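Two aldehyde groups sit side by side in one reactant, and an amino group sits on the oxygen of the other: `O=[CH:4][CH:6]=[O:2].N[OH:5]>>N[O:5][C:4](=O)[CH2:6][OH:2]`. In the dialdehyde, glyoxal, C4 carries H4 and a carbonyl oxygen and is joined directly to C6, while C6 carries a hydrogen of its own and is double-bonded to O2. In hydroxylamine, O5 carries H5 on one side and the amino group on the other. On the product side O5 sits on C4, which has kept its carbonyl oxygen. C4 now carries two oxygens and no hydrogen, and C6 carries one oxygen and two hydrogens, one of them the former H4. O2 ends as a hydroxyl oxygen bearing the former H5, and the amino group stays on O5 as drawn. Comparing the two sides, three bonds form, C6-H4, C4-O5 and O2-H5; two break, C4-H4 and O5-H5; and C6-O2 drops to a single bond. H4 has to pass from C4 to the neighbouring C6, and H5 from O5 to O2. All of this belongs to one step, and at its transition state the reacting atoms form a ring of six atoms.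

From the structures alone, one would expect this motion to divide into a cheap part and an expensive part. The forecaster mistook the attack of O5 on C4 and the passage of H5 to O2 for an ordinary addition across a carbonyl, though C4 and O2 belong to different carbonyl groups. On that view, the pairing should come cheaply and should come early. Only then would H4 leave C4 as a hydride and land on C6, which should by that point be a protonated carbonyl. The forecaster judged this hydride shift between adjacent carbons to be costly. It reasoned that the shift would set the barrier. The transition state should then lie late, after the proton had essentially moved and the C4-O5 bond was largely made. The O5-H5 change would come ahead of the C6-H4 change, and the path would run in two recognisable stages. The forecaster guessed a figure for the barrier as well.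

The calculation can now be followed along the path. Energies are given in electronic energy at B3LYP-D3(BJ)/def2-SVP in the gas phase, unless something else is named, and a barrier is counted from the complex of the two partners. Bond orders are Wiberg bond orders in the IAO basis. The stretch to watch is the one in which the bonds change, and the atoms to watch there are C4 and O5 and the two travelling hydrogens, H5 and H4. Where do these atoms stand on the climb? At 25% of the stretch of the path in which the bonds change the electronic energy at B3LYP-D3(BJ)/def2-SVP in the gas phase is 27.9 kcal/mol above the complex of the two partners, with C6-H4 at 2.05 Å (bond order 0.03), C4-O5 at 1.77 Å (0.36), O2-H5 at 1.57 Å (0.16), C4-H4 at 1.14 Å (0.83), O5-H5 at 1.00 Å (0.69).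

The next question is where the saddle point lies on this stretch. The transition state lies at 46% of the stretch of the path in which the bonds change. The blind forecast that the transition state would be late does not hold: judged by how far the bond changes have come, the transition state is central. The climb to that point comes out as a 43.3 kcal/mol barrier in electronic energy above the complex of the two partners at B3LYP-D3(BJ)/def2-SVP in the gas phase. Beside it stands a 45.8 kcal/mol barrier in electronic energy above the complex of the two partners at ωB97M-V/def2-TZVP//B3LYP-D3(BJ)/def2-SVP in the gas phase. For the height, the blind forecast of 44.0 kcal/mol for the barrier in electronic energy above the complex of the two partners at B3LYP-D3(BJ)/def2-SVP in the gas phase lies 0.7 kcal/mol over the calculated value and counts as a hit.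

Do the bonds change together or one after the other? Start with the bonds that involve O5 and H5. O5-H5 is half changed at 40% of the stretch of the path in which the bonds change, and O2-H5 is half changed at 40% of that stretch. C4-O5 is half changed at 39% of that stretch. Along the path O5-H5 and O2-H5 change together. Now the two bonds of H4. C4-H4 is half changed at 62% of the stretch of the path in which the bonds change, and C6-H4 is half changed at 65% of that stretch. Along the path C4-H4 and C6-H4 change together. Across the two hydrogens, along the path C4-H4 lags behind O5-H5. On the matter of sequence, the blind forecast that O5-H5 would change before C6-H4 along the path holds: along the path C6-H4 lags behind O5-H5. The forecast that the path would run in two stages does not hold: the path runs in one stage.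

Beyond the saddle point, the hydrogen to look at again is H4, with its two bonds to C4 and C6. At 75% of the stretch of the path in which the bonds change the electronic energy at B3LYP-D3(BJ)/def2-SVP in the gas phase is 17.2 kcal/mol above the complex of the two partners, with C6-H4 at 1.28 Å (bond order 0.69), C4-O5 at 1.46 Å (0.87), O2-H5 at 0.98 Å (0.77), C4-H4 at 1.56 Å (0.16), O5-H5 at 1.74 Å (0.09). The point at 75% of that stretch is not the path's end: its energy stands 44.3 kcal/mol above the minimum at the product end of the path. The full step has a reaction energy in electronic energy between the minima at the two ends of the path at B3LYP-D3(BJ)/def2-SVP in the gas phase that comes to -27.1 kcal/mol.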